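The forecaster thought first of the silicon atom on seeing the two structures. They are drawn as `CC(C)(C)[Si:9](C)(C)[CH2:8][C:2]#[N:1]>>CC(C)(C)[Si:9](C)(C)[N:1]=[C:2]=[CH2:8]`. Both sides hold the same atoms, so the step takes place within a single molecule. On the left, Si9 carries a tert-butyl group and two methyl groups and is bonded to the methylene carbon C8. C8 is joined to C2 of the cyano group, whose other atom is N1. On the right, Si9 stands on N1, and the chain C8, C2, N1 is held by two double bonds. These three atoms form one chain, so silicon moves from one end of the chain to the other. Si9-C8 breaks, Si9-N1 forms, C8-C2 rises to a double bond, and the drawn triple bond C2-N1 becomes a double bond. As drawn, from left to right, this step is a 1,3 shift of silicon from carbon to nitrogen in alpha-silyl nitriles.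

The forecaster pictured one unbroken motion through a cyclic transition state containing Si9, C8, C2 and N1. Silicon would be partly bonded to both carbon and nitrogen there and would be effectively pentacoordinate. The forecaster reasoned that the cyano group should serve as the electron sink. Carbanion character developing at C8 would spread onto N1 through the nitrile pi system, and that density on nitrogen would capture the silicon. The forecaster reasoned that the strong silicon-carbon bond would resist stretching, and it argued that the cyclic geometry would add to the cost. A barrier set by these two costs was what the forecaster expected. Silicon was thought to bridge C8 and N1 roughly symmetrically. The transition state should therefore be central in character, with both partial bonds stretched by a similar fraction. Each partial bond should measure a normal single bond to silicon plus a stretch of its own, and the breaking bond should be the longer of the two.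

The calculation can be followed from the bond that must break. The structure starts with Si9-C8 measuring 1.93 Å at the reactant end of the path and reaches Si9-C8 measuring 2.55 Å at the transition state. The forecast of 2.25 Å for Si9-C8 turned out 0.30 Å too short. Next is the bond that must form. The optimised saddle point has Si9-N1 measuring 2.27 Å. The forecast of 2.05 Å for Si9-N1 turned out 0.22 Å too short. Then comes Si9-N1 measuring 1.78 Å at the product end of the path.

The electrons at the saddle point can be read from two further quantities. Bond orders are Wiberg bond orders in the IAO basis and charges are IAO charges, at B3LYP-D3(BJ)/def2-SVP. The two bonds to silicon are the obvious place to start, with Si9-C8 with a bond order of 0.20 at the transition state and Si9-N1 with a bond order of 0.21. The chain beneath the silicon has C8-C2 with a bond order of 1.35 and C2-N1 with a bond order of 2.31. How far has each silicon bond come? Si9-C8 has made 77% of its change in bond order, while Si9-N1 has made 24% of its change in bond order. On average the two forming and breaking bonds stand at 50% of their change in bond order. The blind forecast that the transition state would be central holds: this is a central transition state. Si9-C8 is further along than Si9-N1 at the transition state. Along the path Si9-C8 changes before Si9-N1, and the path has a single stage.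

The charges of the three atoms at the heart of the shift are best read against the start of the path. Silicon begins with 1.10 e on Si9 at the reactant end of the path and carries 1.23 e on Si9 at the transition state. The methylene carbon has -0.55 e on C8 at the reactant end of the path and then -0.54 e on C8 at the transition state. The nitrogen has -0.26 e on N1 at the reactant end of the path and then -0.39 e on N1 at the transition state.

What remains is the energy of the shift. Unless something else is named, barriers are counted from the reactant at its lowest located minimum and given in electronic energy with zero-point energy, in the gas phase, at PBE0-D3(BJ)/def2-SVP//B3LYP-D3(BJ)/def2-SVP. The two ends of the path are separated by a reaction energy of 6.6 kcal/mol in electronic energy with zero-point energy between the reactant and the product, each at its lowest located minimum at PBE0-D3(BJ)/def2-SVP//B3LYP-D3(BJ)/def2-SVP in the gas phase. The climb to the saddle point comes out as a barrier of 53.4 kcal/mol in electronic energy with zero-point energy above the reactant at its lowest located minimum at PBE0-D3(BJ)/def2-SVP//B3LYP-D3(BJ)/def2-SVP in the gas phase. The blind forecast of 34.0 kcal/mol for the barrier in electronic energy with zero-point energy above the reactant at its lowest located minimum at PBE0-D3(BJ)/def2-SVP//B3LYP-D3(BJ)/def2-SVP in the gas phase turned out 19.4 kcal/mol too low.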